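In `COC(=O)[CH:7]=[N+:6]=[N-:3].C[C:8]#[C:4]c1ccccn1>>COC(=O)[C@@H:7]1[N:6]=[N:3][C:4](c2ccccn2)=[C:8]1C`, two bonds have to form, C7-C8 and N3-C4, and none is drawn as breaking. C7-N6 is drawn double in `COC(=O)[CH:7]=[N+:6]=[N-:3]` and single in the product, and C8-C4 is drawn triple in `C[C:8]#[C:4]c1ccccn1` and double in the product. Through C7, N6, N3, C4 and C8 a five-membered ring closes, with the ester group on C7, the methyl group on C8 and the pyridine ring on C4. The step drawn here, read from left to right, is a 1,3-dipolar cycloaddition of a diazo compound to an alkyne.

How high is the climb to the saddle point between these structures? And which of the numbers that can be quoted for one saddle point is meant by "the barrier"? Unless something else is named, an energy here is an electronic energy at ωB97M-V/def2-TZVP on geometries from B3LYP-D3(BJ)/def2-SVP in the gas phase and a barrier is counted from the separated molecules. On this footing the calculation finds a 20.4 kcal/mol barrier at ωB97M-V/def2-TZVP//B3LYP-D3(BJ)/def2-SVP in the gas phase, in electronic energy, above the separated molecules.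

The kind of energy can now be changed, one term at a time. The zero-point term leads to a 21.2 kcal/mol barrier at ωB97M-V/def2-TZVP//B3LYP-D3(BJ)/def2-SVP in the gas phase, in electronic energy with zero-point energy, above the separated molecules. Thermal terms then bring a 20.8 kcal/mol barrier at ωB97M-V/def2-TZVP//B3LYP-D3(BJ)/def2-SVP in the gas phase, in enthalpy, above the separated molecules. The step to free energy gives a 33.8 kcal/mol barrier at ωB97M-V/def2-TZVP//B3LYP-D3(BJ)/def2-SVP in the gas phase, in free energy (harmonic, 1 atm), above the separated molecules. The treatment of low modes after Grimme gives each vibration an entropy between that of a harmonic oscillator and that of a free rotor, closer to the rotor the softer the vibration, while zero-point energy and enthalpy stay harmonic. With this treatment the same saddle point has a 35.0 kcal/mol barrier at ωB97M-V/def2-TZVP//B3LYP-D3(BJ)/def2-SVP in the gas phase, in free energy (low modes after Grimme, 1 atm), above the separated molecules. The standard state is the next choice. Its change gives a 31.9 kcal/mol barrier at ωB97M-V/def2-TZVP//B3LYP-D3(BJ)/def2-SVP in the gas phase, in free energy (harmonic, 1 M), above the separated molecules for the harmonic treatment. For the treatment of low modes, the same change gives a 33.1 kcal/mol barrier at ωB97M-V/def2-TZVP//B3LYP-D3(BJ)/def2-SVP in the gas phase, in free energy (low modes after Grimme, 1 M), above the separated molecules.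

The level of theory is a separate choice, and here the structures stay as they are while the method of the energy changes. On the geometries optimised at B3LYP-D3(BJ)/def2-SVP, the saddle point's and those of the minima on both sides, the barrier in electronic energy above the separated molecules in the gas phase comes to 16.5 kcal/mol at B3LYP-D3(BJ)/def2-SVP, 22.9 kcal/mol at M06-2X/def2-TZVP, 15.9 kcal/mol at PBE0-D3(BJ)/def2-SVP, 18.1 kcal/mol at PBE0-D3(BJ)/def2-TZVP and 20.4 kcal/mol at ωB97M-V/def2-TZVP. Taken one at a time, with B3LYP-D3(BJ)/def2-SVP as the reference, M06-2X/def2-TZVP//B3LYP-D3(BJ)/def2-SVP gives a barrier, counted from the separated molecules, that is 6.4 kcal/mol higher, in electronic energy in the gas phase. In the same comparison, with B3LYP-D3(BJ)/def2-SVP as the reference, PBE0-D3(BJ)/def2-SVP//B3LYP-D3(BJ)/def2-SVP moves the barrier, counted from the separated molecules, by no more than 0.6 kcal/mol, in electronic energy in the gas phase: the two values count as about the same. Lastly, with B3LYP-D3(BJ)/def2-SVP as the reference, PBE0-D3(BJ)/def2-TZVP//B3LYP-D3(BJ)/def2-SVP gives a barrier, counted from the separated molecules, that is 1.6 kcal/mol higher, in electronic energy in the gas phase.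

Where does the step lead? The end of the path is the ring `COC(=O)[C@@H]1N=NC(c2ccccn2)=C1C`. The step has a reaction energy of -38.7 kcal/mol at B3LYP-D3(BJ)/def2-SVP in the gas phase, in electronic energy, between the minima at the two ends of the path. It also has a reaction energy of -43.0 kcal/mol at ωB97M-V/def2-TZVP//B3LYP-D3(BJ)/def2-SVP in the gas phase, in electronic energy, between the minima at the two ends of the path.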